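How high is the barrier of the step `CC[CH:6]=[N+:8]=[N-:3].c1cc([C:7]#[CH:4])co1>>CC[C@@H:6]1[N:8]=[N:3][CH:4]=[C:7]1c1ccoc1`, and how does that figure depend on the kind of energy, the level of theory and the medium?

C6 carries the ethyl group and one hydrogen and is double-bonded to N8, and N8 is bonded to the end nitrogen N3. C7 is the internal alkyne carbon and carries the furan ring, while C4 is the terminal alkyne carbon and carries one hydrogen. Two bonds form, C6-C7 and N3-C4, while C6-N8 drops to a single bond and C4-C7 drops from a triple to a double bond. The product holds a new ring of five atoms. As drawn, from left to right, this step is a 1,3-dipolar cycloaddition of a diazo compound to an alkyne.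

The forecaster reasoned that the diazo carbon C6 should prefer the terminal carbon C4 as its partner. The forecaster judged the orientation drawn to be the less favoured one, and it expected that orientation to raise the barrier. The forecaster thought that bending the linear alkyne should be costly. The forecaster expected the alkyl-bearing diazo unit and the conjugated alkyne to help somewhat. For the reaction energy, one would expect a negative value from two pi bonds giving way to two new single bonds. The forecaster expected some conjugation of the furyl group with the new ring.

For the answer, energies are given in electronic energy at ωB97M-V/def2-TZVP//B3LYP-D3(BJ)/def2-SVP in the gas phase and a barrier is counted from the separated molecules, unless something else is named. The calculation gives a 14.4 kcal/mol barrier above the separated molecules, in electronic energy at ωB97M-V/def2-TZVP//B3LYP-D3(BJ)/def2-SVP in the gas phase. The blind forecast of 15.0 kcal/mol for the barrier in electronic energy above the separated molecules at ωB97M-V/def2-TZVP//B3LYP-D3(BJ)/def2-SVP in the gas phase proved 0.6 kcal/mol too high, which counts as a hit.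

Now the kind of energy. Zero-point energy is the vibrational energy that a molecule keeps even in its lowest vibrational state. With that term included, the calculation arrives at a 15.4 kcal/mol barrier above the separated molecules, in electronic energy with zero-point energy at ωB97M-V/def2-TZVP//B3LYP-D3(BJ)/def2-SVP in the gas phase. Next comes a 14.9 kcal/mol barrier above the separated molecules, in enthalpy at ωB97M-V/def2-TZVP//B3LYP-D3(BJ)/def2-SVP in the gas phase. Passing to free energy brings a 27.7 kcal/mol barrier above the separated molecules, in free energy (harmonic, 1 atm) at ωB97M-V/def2-TZVP//B3LYP-D3(BJ)/def2-SVP in the gas phase. The treatment of the low modes brings a 28.4 kcal/mol barrier above the separated molecules, in free energy (low modes after Grimme, 1 atm) at ωB97M-V/def2-TZVP//B3LYP-D3(BJ)/def2-SVP in the gas phase. A change of standard state brings a 25.8 kcal/mol barrier above the separated molecules, in free energy (harmonic, 1 M) at ωB97M-V/def2-TZVP//B3LYP-D3(BJ)/def2-SVP in the gas phase. With both changes in place, the step has a 26.5 kcal/mol barrier above the separated molecules, in free energy (low modes after Grimme, 1 M) at ωB97M-V/def2-TZVP//B3LYP-D3(BJ)/def2-SVP in the gas phase.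

Now the level of theory, on unchanged geometries. On the geometries optimised at B3LYP-D3(BJ)/def2-SVP, the saddle point's and those of the minima on both sides, the barrier in electronic energy above the separated molecules in the gas phase comes to 11.5 kcal/mol at B3LYP-D3(BJ)/def2-SVP, 16.2 kcal/mol at M06-2X/def2-TZVP, 12.4 kcal/mol at PBE0-D3(BJ)/def2-TZVP and 14.4 kcal/mol at ωB97M-V/def2-TZVP. Going from B3LYP-D3(BJ)/def2-SVP to M06-2X/def2-TZVP//B3LYP-D3(BJ)/def2-SVP, in electronic energy in the gas phase, raises the barrier, counted from the separated molecules, by 4.7 kcal/mol. In the same comparison, going from B3LYP-D3(BJ)/def2-SVP to PBE0-D3(BJ)/def2-TZVP//B3LYP-D3(BJ)/def2-SVP, in electronic energy in the gas phase, moves the barrier, counted from the separated molecules, by 0.9 kcal/mol: the two values count as about the same.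

Two solvents come last, each in two continuum models. Going from the gas phase to a conductor-like polarizable continuum model of acetonitrile at B3LYP-D3(BJ)/def2-SVP, in electronic energy, raises the barrier, counted from the separated molecules, by 1.1 kcal/mol. With the companion model, going from the gas phase to the SMD (solvation model based on density) continuum model of acetonitrile at B3LYP-D3(BJ)/def2-SVP, in electronic energy, moves the barrier, counted from the separated molecules, by 0.9 kcal/mol: the two values count as about the same. Turning to the other solvent, going from the gas phase to a conductor-like polarizable continuum model of toluene at B3LYP-D3(BJ)/def2-SVP, in electronic energy, moves the barrier, counted from the separated molecules, by 0.7 kcal/mol: the two values count as about the same. With its companion model, going from the gas phase to the SMD (solvation model based on density) continuum model of toluene at B3LYP-D3(BJ)/def2-SVP, in electronic energy, moves the barrier, counted from the separated molecules, by 0.9 kcal/mol: the two values count as about the same.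

What remains is where the step leads. The step shows a reaction energy that comes to -54.8 kcal/mol between the minima at the two ends of the path, in electronic energy at ωB97M-V/def2-TZVP//B3LYP-D3(BJ)/def2-SVP in the gas phase. The same path shows a reaction energy that comes to -51.9 kcal/mol between the minima at the two ends of the path, in electronic energy at B3LYP-D3(BJ)/def2-SVP in the gas phase. The two sides show a reaction energy that comes to -60.2 kcal/mol between the separate, relaxed molecules of the two sides, in electronic energy at ωB97M-V/def2-TZVP//B3LYP-D3(BJ)/def2-SVP in the gas phase. The blind forecast of -45.0 kcal/mol for the reaction energy in electronic energy between the separate, relaxed molecules of the two sides at ωB97M-V/def2-TZVP//B3LYP-D3(BJ)/def2-SVP in the gas phase proved 15.2 kcal/mol too high.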